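Begin with what the forecaster could see and what it could not: it could see the structures, the bonds that change, the level and the medium, and it could see no number of the calculation. Here is the step: `O=[S:5]1(=O)[CH2:6][C:1](C(F)(F)F)=[CH:9][C@H:8]1c1ccccc1>>O=[S:5]=O.FC(F)(F)[C:1](=[CH2:6])/[CH:9]=[CH:8]/c1ccccc1`

The step drawn here, read from left to right, is a cheletropic loss of sulfur dioxide from a 3-sulfolene to a diene.

Read the reactant with me. It is a five-membered ring. What does the ring hold? S5 carries two oxygens and is bonded to C6 and C8. C1 and C9 share the ring's double bond. C1 bears the trifluoromethyl group, C8 bears the phenyl group, and C6 is a methylene end. What has to happen? C6-S5 and C8-S5 break, C6-C1 and C9-C8 each rise to a double bond, and C1-C9 drops to a single bond.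

Now, how would you tell the two breaking bonds apart from the drawing alone? The forecaster reasoned that the two ends of the ring should differ. The forecaster expected the phenyl group to delocalize the radical or allylic character developing at C8, so that end should run ahead. C6 should get little help from the trifluoromethyl group on C1, and C6-S5 should lag. The forecaster expected both bonds to stretch well past a normal carbon-sulfur single bond, with C8-S5 the longer of the two.

And the height of the climb? The forecaster reasoned that the phenyl group and the conjugated product should help, and that the barrier should sit somewhat below that of an unsubstituted cyclic sulfone.

What about the look of the saddle point? The forecaster pictured both bonds extensively stretched, with the diene framework only partly formed, and it judged the transition state to lie in the central region of the path.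

Now open the calculation, and take the stretching bond by bond. You start with C6-S5 measuring 1.84 Å at the reactant end of the path, and next comes C6-S5 measuring 2.18 Å at the transition state. The forecast of 2.20 Å for C6-S5 came out 0.02 Å too long, which counts as a hit.

Turn to the other end of the ring. There you find C8-S5 measuring 1.89 Å at the reactant end of the path, and then C8-S5 measuring 2.49 Å at the transition state. The forecast of 2.50 Å for C8-S5 came out 0.01 Å too long, which counts as a hit.

What does it cost to reach that geometry? Barriers are counted from the minimum at the reactant end of the path; unless something else is named they are given in free energy (harmonic, 1 atm), in the gas phase, at ωB97M-V/def2-TZVP//B3LYP-D3(BJ)/def2-SVP. For this step the calculation gives a barrier of 27.4 kcal/mol in free energy (harmonic, 1 atm) above the minimum at the reactant end of the path at ωB97M-V/def2-TZVP//B3LYP-D3(BJ)/def2-SVP in the gas phase. The blind forecast of 30.0 kcal/mol for the barrier in free energy (harmonic, 1 atm) above the minimum at the reactant end of the path at ωB97M-V/def2-TZVP//B3LYP-D3(BJ)/def2-SVP in the gas phase came out 2.6 kcal/mol too high. For the step as drawn there is also a reaction energy in free energy (harmonic, 1 atm) between the minima at the two ends of the path at ωB97M-V/def2-TZVP//B3LYP-D3(BJ)/def2-SVP in the gas phase that comes to 4.2 kcal/mol.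

How far have the bonds come at the saddle point? By bond order is meant the Wiberg bond order in the IAO basis, by charge the IAO charge, at B3LYP-D3(BJ)/def2-SVP. The two carbon-sulfur bonds stand at C6-S5 with a bond order of 0.42 at the transition state and C8-S5 with a bond order of 0.24. In the carbon chain you read C6-C1 with a bond order of 1.29, C9-C8 with a bond order of 1.35 and C1-C9 with a bond order of 1.48.

Look at the charges too. Sulfur starts with 1.89 e on S5 at the reactant end of the path, and next comes 1.52 e on S5 at the transition state. The phenyl-bearing carbon has -0.28 e on C8 at the reactant end of the path, and then -0.14 e on C8 at the transition state.

Now put the progress into figures. C6-S5 has made 43% of its change in bond order, and C8-S5 has made 66% of its change in bond order. C8-S5 is further along than C6-S5 at the transition state. Along the path the bonds change in one stage, with a synchronicity of 0.79 at the transition state. The two breaking bonds have made 55% of their change in bond order on average at the transition state. The blind forecast that the transition state would be central holds: this is a central transition state.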